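`C[C:1]1=[N+:5]([O-:9])CCC1.C[N:3]=[CH2:6]`

Let us start with the bonds that have to be made, or broken down to single bonds, in this reaction, and those are C1-N3, O9-C6, C1-N5 and N3-C6: `C[C:1]1=[N+:5]([O-:9])CCC1.C[N:3]=[CH2:6]>>C[C@@:1]12CCC[N:5]1[O:9][CH2:6][N:3]2C`. As drawn, from left to right, this step is a 1,3-dipolar cycloaddition of a nitrone to an imine.

What does each molecule bring? Look at the nitrone `C[C:1]1=[N+:5]([O-:9])CCC1`. It is a five-membered ring holding C1, N5 and three methylene groups. C1 carries a methyl group and is double-bonded to N5. N5 bears the formal positive charge, and O9 sits on N5 with the formal negative charge. Now the imine `[CH2:6]=[N:3]C`. It is a small molecule: N3 carries a methyl group and is double-bonded to C6, a methylene end.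

Which atom meets which? The carbon end of the nitrone's double bond, C1, takes the nitrogen of the imine, and the new bond C1-N3 forms. At the other end, O9 takes the methylene carbon, and the new bond O9-C6 forms. C1-N5 drops to a single bond, and N3-C6 drops to a single bond. The bond between N5 and O9 stays in place, as drawn on both sides.

And what is new in the product `C[N:3]1[CH2:6][O:9][N:5]2CCC[C@@:1]12C`? A second five-membered ring, made up of C1, N3, C6, O9 and N5, shares the C1-N5 bond with the old ring. C1 now bears its methyl group, a ring methylene, N3 and N5, and it is drawn as a stereocentre. Neither N5 nor O9 carries a formal charge any more. The transition state of this step has the exo shape.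

Both barriers are electronic energies in the gas phase, counted from the separated molecules, on geometries from B3LYP-D3(BJ)/def2-SVP. From B3LYP-D3(BJ)/def2-SVP to B3LYP-D3(BJ)/def2-TZVP this step's barrier goes from 12.1 kcal/mol to 17.3 kcal/mol: by +5.2 kcal/mol. The class's own record, 56 steps computed alike: a median move of +5.1 kcal/mol, eight of ten from +4.1 kcal/mol to +6.5 kcal/mol: this step lies inside that span. Add the class's median to a barrier at B3LYP-D3(BJ)/def2-SVP: in eight of ten or more of these steps the sum lay within 1.4 kcal/mol of the barrier at B3LYP-D3(BJ)/def2-TZVP; on a next step of the class allow for as much. For this step too the sum came within the allowance: 17.2 kcal/mol, 0.1 kcal/mol from its barrier at B3LYP-D3(BJ)/def2-TZVP; without the median added the miss is 5.2 kcal/mol; this step is one of the 56 steps counted.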